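`c1c(cccc1)/C=C/c1nc(ccc1)NC(=O)[C:5](=O)[O-:2].C(=C)[CH2:3][Br:4]`

The bonds to make and break are O2-C3 and C3-Br4, in the step drawn like this: `c1c(cccc1)/C=C/c1nc(ccc1)NC(=O)[C:5](=O)[O-:2].C(=C)[CH2:3][Br:4]>>[CH2:3]([O:2][C:5](=O)C(=O)Nc1cccc(/C=C/c2ccccc2)n1)C=C.[Br-:4]`. Reading the structures, O2-C3 forms between the carboxylate oxygen of the substrate and the methylene carbon of the allyl bromide, and C3-Br4 breaks. In the reactants the negative charge sits on O2; in the products it sits on bromide, and the ester is neutral. The drawing shows a halide displacement at carbon by a carboxylate.

When I read a computed barrier, I want to know what kind of number it is before it goes in my notebook. How high is the barrier for this step? Which kind of energy is being quoted, and from which zero?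

OrbMol v2 (a neural network potential) gave both geometries and energies. For what follows, barriers count from the separated molecules, in gas-phase electronic energy, save where noted. At the transition state the calculation gives a 2.9 kcal/mol barrier, in electronic energy, above the isolated molecules. The path was traced from one starting conformer.

Next comes free energy, where the soft vibrations get special handling. In the treatment of low modes after Grimme, each vibration's entropy lies between that of a harmonic oscillator and that of a free rotor, the softer vibrations lying closer to the rotor, while zero-point energy and enthalpy stay harmonic. On the scale of free energy (Grimme's treatment of low modes, 1 atm and 298 K), the barrier counted from the separate molecules lies 13.6 kcal/mol above its value in electronic energy. The step then carries a 16.5 kcal/mol barrier, in free energy, above the separated molecules.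

From where is the barrier counted? The substrate and the allyl bromide offer two zeros: the two molecules apart, or the minimum on the reactant side, where the two partners lie together. Counting from the two partners' complex instead of the separate molecules puts 12.0 kcal/mol on the electronic barrier. For this same saddle point the calculation also holds a 14.9 kcal/mol barrier, in electronic energy, above the complex of both partners. Its free-energy counterpart is a 15.9 kcal/mol barrier, in free energy, above the two partners' complex. The potential approximates ωB97M-V in def2-TZVPD.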